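What has to change in the bonds of `FC(F)(F)S[C:3]([O:5][CH2:7][CH:1]=[CH2:9])=[S:4]>>FC(F)(F)S[C:3](=[O:5])[S:4][CH2:9][CH:1]=[CH2:7]`, and what does each side look like?

S4-C9 is the new bond on the product side, and O5-C7 is the bond that is gone. As drawn, from left to right, this step is a [3,3] rearrangement of an O-allylic thiono compound to the S-allylic thiolo compound, drawn as one step. On the left, `[CH2:9]=[CH:1][CH2:7][O:5][C:3](=[S:4])SC(F)(F)F` is a single molecule with an allyl chain attached through O5: C7 is the methylene end tied to O5, C1 is the middle carbon with one hydrogen, and C9 is the terminal methylene, double-bonded to C1. O5 links that chain to C3, and S4 is a thione sulfur, double-bonded to C3 and with nothing else attached to it. On the right, `[CH2:7]=[CH:1][CH2:9][S:4][C:3](=[O:5])SC(F)(F)F` is again a single molecule, with the allyl chain attached through S4 at C9. C3-O5 rises to a double bond, which makes O5 a carbonyl oxygen on C3. S4-C3 drops to a single bond, and S4 links C3 to C9. Within the chain, C7-C1 rises to a double bond and C1-C9 drops to a single bond, which leaves C7 as the terminal methylene. Beyond O5 and S4, C3 carries a further sulfur atom, and that sulfur bears the trifluoromethyl group. C7 and C9 are methylene carbons with two hydrogens each and no substituent.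

Throughout this class one molecule becomes another; everything here is at B3LYP-D3(BJ)/def2-SVP in the gas phase, the geometries and harmonic frequencies too; a reaction energy here is the product side's energy less the reactant side's, taken between the reactant and the product, each at its lowest located minimum. This step's reaction energy: -13.2 kcal/mol in electronic energy, -14.0 kcal/mol with zero-point energy; the correction is -0.8 kcal/mol. Every vibration keeps some energy even at absolute zero, its zero-point energy; as many molecules leave as entered, and what changes is how stiff the vibrations are. For the 14,077 computed steps of whatever class in which one molecule becomes another, the largest with 26 non-hydrogen atoms, the corrections centre on a median of 0.0 kcal/mol, with four in five between -0.9 kcal/mol and +1.8 kcal/mol; without a class to go by, the estimate is the electronic reaction energy itself, give or take 1.8 kcal/mol. Within the class, over 344 counted steps, the correction has its median at -0.8 kcal/mol; -1.0 kcal/mol to -0.7 kcal/mol holds four of five; the step told here stands inside that range. For a further step of the class: take 0.8 kcal/mol off its electronic reaction energy to obtain the one with zero-point energy; margin 0.2 kcal/mol, as far as that range reaches from the median; both margins are on the correction between the two kinds of energy, neither on the level's own error. On this step the coarser rule adds nothing: -13.2 kcal/mol against -14.0 kcal/mol computed, 0.8 kcal/mol apart, inside the coarser rule's margin of 1.8 kcal/mol. The class's rule on this step: -13.2 kcal/mol less 0.8 kcal/mol gives -14.0 kcal/mol, which is the computed value to the tenth; of the two the class's rule lands nearer.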